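Question: for the fragmentation `N[CH:3]([OH:7])[CH:1](O)[C:6](=O)O>>N/[CH:3]=[CH:1]/O.O=[C:6](O)[OH:7]`, how high is the barrier, and by how much does that number move when the level of theory is changed while the geometries stay as they are?

Answer. The bonds change in a ring of four atoms at the saddle point, made up of C1, C3, O7 and C6. In the reactant `N[CH:3]([OH:7])[CH:1](O)[C:6](=O)O` the carbon C3 carries an amino group and the hydroxyl oxygen O7. Its neighbour C1 carries a second hydroxyl group and the carboxyl carbon C6. The products are `N/[CH:3]=[CH:1]/O` and `O=[C:6](O)[OH:7]`, and reading them against the reactant tells which bonds must change. The hydroxyl oxygen ends up on the carboxyl carbon, so C6-O7 forms. The carboxyl carbon leaves its chain, so C1-C6 breaks. The oxygen leaves its old carbon, so C3-O7 breaks. Between the two carbons that stay behind, C1-C3 rises to a double bond. All four changes belong to the same step, and O7 keeps its hydrogen throughout.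

What remains open are the energies. How high does the saddle point lie above the reactant minimum? Where does the product side lie against the reactant side? How much do both answers depend on the level chosen? The convention comes before any number: energies are given in electronic energy at B3LYP-D3(BJ)/def2-SVP in the gas phase, unless something else is named, and a barrier is counted from the minimum at the reactant end of the path. The saddle point and the minima on both sides were optimised at that level, and every other level is a single point on those structures.

For the geometry's own level the calculation gives a 41.9 kcal/mol barrier in electronic energy above the minimum at the reactant end of the path at B3LYP-D3(BJ)/def2-SVP in the gas phase. The balance of the step comes out there as a reaction energy of -1.5 kcal/mol in electronic energy between the minima at the two ends of the path at B3LYP-D3(BJ)/def2-SVP in the gas phase.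

The nearest change is to keep functional and basis set and to take the dispersion term away. The calculation then gives a 42.0 kcal/mol barrier in electronic energy above the minimum at the reactant end of the path at B3LYP/def2-SVP//B3LYP-D3(BJ)/def2-SVP in the gas phase. As for the term itself, at B3LYP-D3(BJ)/def2-SVP, in electronic energy, the D3(BJ) dispersion term moves the barrier, counted from the minimum at the reactant end of the path, by 0.2 kcal/mol, which counts as about the same. The balance of the step is then a reaction energy of -4.1 kcal/mol in electronic energy between the minima at the two ends of the path at B3LYP/def2-SVP//B3LYP-D3(BJ)/def2-SVP in the gas phase.

Next come another functional and another basis set. Here the calculation gives a 46.4 kcal/mol barrier in electronic energy above the minimum at the reactant end of the path at M06-2X/def2-TZVP//B3LYP-D3(BJ)/def2-SVP in the gas phase. Set against the starting level, going from B3LYP-D3(BJ)/def2-SVP to M06-2X/def2-TZVP//B3LYP-D3(BJ)/def2-SVP, in electronic energy in the gas phase, raises the barrier, counted from the minimum at the reactant end of the path, by 4.6 kcal/mol. For the two ends of the path this level gives a reaction energy of 4.0 kcal/mol in electronic energy between the minima at the two ends of the path at M06-2X/def2-TZVP//B3LYP-D3(BJ)/def2-SVP in the gas phase.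

The third functional uses that same basis set. With it the calculation gives a 43.8 kcal/mol barrier in electronic energy above the minimum at the reactant end of the path at ωB97M-V/def2-TZVP//B3LYP-D3(BJ)/def2-SVP in the gas phase, and for the two ends of the path a reaction energy of 4.2 kcal/mol in electronic energy between the minima at the two ends of the path at ωB97M-V/def2-TZVP//B3LYP-D3(BJ)/def2-SVP in the gas phase. Set against the starting level, going from B3LYP-D3(BJ)/def2-SVP to ωB97M-V/def2-TZVP//B3LYP-D3(BJ)/def2-SVP, in electronic energy in the gas phase, raises the barrier, counted from the minimum at the reactant end of the path, by 1.9 kcal/mol.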